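Read the drawing first: `CC(=O)[C:5]1=[CH:6][C@H:11]2[CH:9]=[C:3](c3ccccc3)[C@@H:10]1[C:2](=O)[O:7]2>>O=[C:2]=[O:7].CC(=O)[c:5]1[cH:10][c:3](-c2ccccc2)[cH:9][cH:11][cH:6]1`. On the left, C10 is a bridgehead carbon bonded to the carbonyl carbon C2. Its ring neighbours are C5, which bears the acetyl group, and C3, which bears the phenyl group. The other bridgehead, C11, is bonded to the ring oxygen O7, and its ring neighbours are C6 and C9. C5-C6 and C3-C9 are drawn as double bonds in a six-membered carbocycle. C2 and O7 form the bridge between C10 and C11. C10-C2 and C11-O7 break, so the bridge leaves as carbon dioxide, and the carbocycle is drawn as a benzene ring carrying the acetyl and phenyl groups.

As drawn, from left to right, this step is a retro-Diels-Alder loss of carbon dioxide from the bicyclic adduct of a 2-pyrone and an alkyne.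

The forecaster reasoned that C10-C2 would stretch first. It argued that the alkene carrying the acetyl group on C5 should assist that cleavage. It also thought that the carbon-carbon bond would be weaker than the carbon-oxygen bond. The forecaster expected a single transition state with no intermediate. It judged that the large driving force should place that transition state early. The forecaster reasoned that the acetyl and phenyl groups should help stabilise the transition state, and it guessed its barrier with that in mind.

Now to the path itself, where energies are given in electronic energy at B3LYP-D3(BJ)/def2-SVP in the gas phase, unless something else is named, and a barrier is counted from the minimum at the reactant end of the path. Also, the bond orders are of Wiberg's kind, in the IAO basis. In the calculation, for the bonds C10-C2 and C11-O7, at 1% of the stretch of the path in which the bonds change the electronic energy at B3LYP-D3(BJ)/def2-SVP in the gas phase is 4.0 kcal/mol above the minimum at the reactant end of the path, with C10-C2 at 1.55 Å (bond order 0.88), C11-O7 at 1.57 Å (0.81).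

Where does the saddle point lie? The transition state lies at 34% of the stretch of the path in which the bonds change.

How far have the bonds come there? The blind forecast that the transition state would be early holds: judged by how far the bond changes have come at the transition state, 36% on average (under 40% early, over 60% late), the transition state is early; the per cent of the stretch says where it lies on the way, which is another measure.

How high is the climb? The calculation gives a barrier in electronic energy above the minimum at the reactant end of the path at ωB97M-V/def2-TZVP//B3LYP-D3(BJ)/def2-SVP in the gas phase that comes to 17.8 kcal/mol. Beside it stands a barrier in electronic energy above the minimum at the reactant end of the path at B3LYP-D3(BJ)/def2-SVP in the gas phase that comes to 12.8 kcal/mol. The blind forecast of 27.0 kcal/mol for the barrier in electronic energy above the minimum at the reactant end of the path at B3LYP-D3(BJ)/def2-SVP in the gas phase was 14.2 kcal/mol too high.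

Do C10-C2 and C11-O7 change together or one after the other? The blind forecast that C10-C2 would change before C11-O7 along the path does not hold: along the path C10-C2 lags behind C11-O7. C11-O7 reaches half of its change at 34% of the stretch of the path in which the bonds change, while C10-C2 reaches half of its change at 54% of that stretch.

As for the shape of the path, the blind forecast that the path would run in one stage holds: the path runs in one stage.

Once more at C10-C2 and C11-O7, at 99% of the stretch of the path in which the bonds change the electronic energy at B3LYP-D3(BJ)/def2-SVP in the gas phase is 26.8 kcal/mol below the minimum at the reactant end of the path, with C10-C2 at 2.36 Å (bond order 0.08), C11-O7 at 2.41 Å (0.02). The point at 99% of that stretch is not the path's end: its energy stands 26.0 kcal/mol above the minimum at the product end of the path. The step has a reaction energy in electronic energy between the minima at the two ends of the path at B3LYP-D3(BJ)/def2-SVP in the gas phase that comes to -52.8 kcal/mol.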